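`C1CO[B:6]([CH2:3][CH:4]=[CH2:7])O1.FC[CH:5]=[O:9]`

Two bonds have to be made, C7-C5 and B6-O9, and one has to be broken, C3-B6, in the step drawn as `C1CO[B:6]([CH2:3][CH:4]=[CH2:7])O1.FC[CH:5]=[O:9]>>FC[C@H:5]([CH2:7][CH:4]=[CH2:3])[O:9][B:6]1OCCO1`. The step drawn here, read from left to right, is an allylboration of an aldehyde. On the left stand two molecules. The boron partner, `[CH2:7]=[CH:4][CH2:3][B:6]1OCCO1`, has B6 in a five-membered ring with two oxygen atoms and two methylene carbons; outside that ring, B6 carries the allyl group through its methylene carbon C3, with C4 as the methine carbon and C7 as the terminal methylene end. The aldehyde, `[O:9]=[CH:5]CF`, has the carbonyl carbon C5 bearing one hydrogen and a fluoromethyl group, and O9 is its carbonyl oxygen. On the right stands one molecule, `[CH2:3]=[CH:4][CH2:7][C@@H:5](CF)[O:9][B:6]1OCCO1`, a borate ester. The new bond C7-C5 joins the terminal carbon of the allyl group to the aldehyde carbon, and the new bond B6-O9 joins boron to the carbonyl oxygen. C3-B6 is lost. C7-C4 drops to a single bond, C4-C3 rises to a double bond, and O9-C5 drops to a single bond. C5 now carries hydrogen, the fluoromethyl group, O9 and C7, and is drawn as a stereocentre of one configuration. The energies are electronic, in the gas phase; both levels are run on one set of geometries, from B3LYP-D3(BJ)/def2-SVP; each reaction energy is taken between the separate, relaxed molecules of the two sides. At B3LYP/def2-SVP this step's reaction energy is -41.8 kcal/mol; at B3LYP-D3(BJ)/def2-SVP it is -47.8 kcal/mol, a shift of -6.0 kcal/mol. Over 98 counted steps of this class, the median shift is -5.9 kcal/mol, with eight of ten between -7.0 kcal/mol and -4.7 kcal/mol; among those counted, this step lies inside that span. On a further step of the class, the class's rule gives its reaction energy at B3LYP-D3(BJ)/def2-SVP as the one at B3LYP/def2-SVP less 5.9 kcal/mol, give or take 1.2 kcal/mol, that span's farthest reach from its median; it is the shift's spread that the margin measures: how near either level comes to the true value is another matter. This step by the rule: -41.8 kcal/mol less 5.9 kcal/mol comes to -47.7 kcal/mol, where B3LYP-D3(BJ)/def2-SVP gives -47.8 kcal/mol; the difference, 0.1 kcal/mol, is inside the margin.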